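The bonds that change in this step appear here. `[Pd+:2]<-1([CH2:4][CH2:5]c2c3c(c(cc2)CC[C@H]2C[C@H](CC(=O)O2)O)cccc3)<-[P:6](CC[P:3]1(C)C)(C)C>>[PdH+:2]<-1<-2(<-[CH:5](c3c4c(cccc4)c(cc3)CC[C@@H]3OC(C[C@H](O)C3)=O)=[CH2:4]2)<-[P:6](C)(C)CC[P:3]1(C)C` In the drawing Pd2-H5 forms while C5-H5 breaks; C5 joins Pd2 as part of the bound alkene. The drawing shows a beta-hydride elimination at cationic palladium. Arrows mark ligand atoms that lend electrons to the metal, and arrows from neighbouring carbons stand for one side-on hold. A neural network potential named OrbMol v2 supplied both geometries and energies. At the start Pd2 bears bis(dimethylphosphino)ethane, a chelate whose phosphorus atoms P3 and P6 carry methyl groups. The whole holds one positive charge overall, with no counterion. Though it is not drawn, at the start H5 and C5 are already held by Pd2, an agostic contact. On Pd2, C4 lies opposite P3 at the start and the former H5 opposite P6 at the end, and no rearranged form was computed. C4 is the methylene carbon, and C5 carries a naphthalene ring, whose opposite position bears a saturated chain ending in a lactone ring with a hydroxyl group.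

A blind forecast came first, and the forecaster had the structures, the kind of step and a remark on the starting form, and no number. The forecaster read the start as an already bound intermediate, with C5-H5 stretched by donation to the cationic metal and Pd2-H5 partly formed, so the remaining motion looked short and the barrier small, chiefly the cost of finishing the cleavage while C4-C5 rotated towards the side-on hold. The charge seemed to make Pd2 electrophilic, and the compact, strongly donating chelate seemed to supply electron density for back-donation into the breaking bond, which pointed to a late, hydride-like saddle point. The methyl groups appeared to add little strain, the bite angle held the square plane, and the remote lactone chain looked like a spectator unless it folded towards the cation, which would affect both ends alike. A hydride facing P6 counted as a real penalty and the alkene facing P3 as a cheaper one, while the benzylic C5 and the conjugation of the new alkene with the naphthalene ring offered stabilisation, partly lost as the side-on hold twisted the alkene out of line with the ring. The new Pd2-H5 bond and the alkene hold seemed almost to offset the lost agostic contact and the C5-H5 bond, leaving the finish slightly uphill. The forecaster therefore settled on a small barrier, a slightly uphill step, and a saddle point with Pd2-H5 almost at its final length and C5-H5 well stretched.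

The geometries come first. C5-H5 passes from 1.16 Å at the outset to 1.69 Å at the top. The forecast of 1.52 Å for C5-H5 in the transition structure turned out 0.17 Å too short. Pd2-H5 is 1.59 Å at the top and 1.58 Å at the finish. For Pd2-H5 at the transition state the guess came to 1.60 Å, 0.01 Å too long. Pd2-C5 is 2.35 Å at the outset and 2.27 Å at the top. Pd2-C4 runs from 2.02 Å at the outset to 2.14 Å at the top and to 2.31 Å at the finish. At the outset C4-C5 is 1.51 Å, at the top 1.41 Å, at the finish 1.36 Å. At the top Pd2-P3 reads 2.29 Å; it is 2.36 Å at the outset and 2.23 Å at the finish. Pd2-P6 measures 2.32 Å at the top, against 2.23 Å at the outset and 2.35 Å at the finish.

The energies follow. OrbMol v2 imitates ωB97M-V/def2-TZVPD, and a small network taught at that level on like steps corrected the electronic energies. Zero-point energy is left out of the electronic energies, while a hydrogen moves in this step. Gas-phase electronic energy is meant, counted from the starting minimum, where nothing else is named. The path passes over a 6.6 kcal/mol barrier in electronic energy. The path was traced from a single starting conformer. The guess for the barrier in electronic energy, 5.0 kcal/mol, turned out 1.6 kcal/mol too low. The second minimum sits 2.3 kcal/mol above the first in electronic energy. The guess for the end minus the start in electronic energy, 2.5 kcal/mol, turned out 0.2 kcal/mol too high. The thermal terms were taken from the potential without the correction. On that footing the path carries a barrier that comes to 6.3 kcal/mol in free energy (298 K, one atmosphere, low modes treated after Grimme), and the free energy of the step at 298 K comes to 2.0 kcal/mol.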